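The step `C[C:5](C)([O:7]N)[C:3](O)=[O:4]>>C[C:5]1(C)[O:4][C:3]1(O)[O:7]N` starts from a carboxylic acid. Its carbon C3 bears a hydroxyl group and the double-bonded oxygen O4. The neighbouring carbon C5 bears two methyl groups and the oxygen O7, and O7 in turn carries an amino group, the only nitrogen in the molecule. In this step, as in every member of its class, two carbon-oxygen bonds form, a carbon-oxygen bond breaks and a carbon-oxygen double bond becomes a single bond; the members are steps that start from one molecule, all from two public data sets and recomputed here. Of a structure only the changing bonds, and which of them have an atom in common, decide on membership; 10 non-hydrogen atoms is the largest member's size.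

Which bonds change, and between which atoms? O7 is the oxygen that changes its carbon: C5-O7 breaks and C3-O7 forms. O4 takes C5 as a second carbon partner: C5-O4 forms, and C3-O4 drops to a single bond. At the saddle point the reacting atoms C3, C5, O4 and O7 form a ring of four atoms.

What is new in the product `C[C:5]1(C)[O:4][C:3]1(O)[O:7]N`? A three-membered ring of C3, C5 and O4, with O4 as its oxygen. C3, formerly the acid carbon, is now a ring carbon bearing the hydroxyl group and O7 with its amino group; C5, the other ring carbon, bears the two methyl groups.

The two barriers told here count from the minimum at the reactant end of the path; in this class one molecule passes through the saddle point; all at B3LYP-D3(BJ)/def2-SVP in the gas phase, the geometries and harmonic frequencies too. No vibration is ever at rest; what all of them keep at absolute zero is the zero-point energy, and its change enters the barrier. For this step the calculation gives 67.2 kcal/mol in electronic energy and 63.7 kcal/mol with zero-point energy: its correction is -3.5 kcal/mol. Over 65 counted steps of the class: a median correction of -1.8 kcal/mol, -3.2 kcal/mol to -1.1 kcal/mol for four in five; this step's correction lies under that range. With only the electronic barrier of a further step in hand: take off 1.8 kcal/mol, keep 1.4 kcal/mol as margin; at least four of five counted steps lay inside. Tried on this step: 67.2 kcal/mol with 1.8 kcal/mol taken off comes to 65.4 kcal/mol; the calculation gives 63.7 kcal/mol: 1.7 kcal/mol off, outside the margin.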